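`CC(C)/[CH:9]=[S+:1]/[O-:2].C[C:3](c1ccco1)=[CH2:5]>>CC(C)[C@H:9]1[S:1][O:2][CH2:5][C@:3]1(C)c1ccco1`

`CC(C)/[CH:9]=[S+:1]/[O-:2].CC[C:3](C)=[CH2:5]>>CC[C@@:3]1(C)[C@H:9](C(C)C)[S:1][O:2][CH2:5]1`

The two reactions drawn here belong to one class: read from left to right, each is a 1,3-dipolar cycloaddition of a sulfine (a thiocarbonyl oxide) to an alkene.

What stays the same in both reactions: the sulfine, its C9 carrying one hydrogen and an isopropyl group, double-bonded to S1, which bears a formal plus charge and holds O2 with a formal minus charge. Same on the alkene side: C3-C5 is the double bond, C5 is a bare methylene end, and C3 carries a methyl group. Bond changes, once for both: C9-C3 forms and O2-C5 forms, two new bonds that tie the dipole's ends, C9 and O2, to the alkene carbons. C9-S1 drops to a single bond and C3-C5 drops to a single bond. Nothing breaks as drawn. The one changed group sits on C3, directly on an atom that gains a bond: in the 2-furyl member it is a furan ring joined through the carbon next to its ring oxygen, in the ethyl member a plain ethyl chain. Each product is a saturated five-membered ring; going round it: C9, S1, O2, C5, C3. S1 and O2 stay bonded to each other in the ring. C3 ends up quaternary, with the methyl and the changed group, and C9 keeps its hydrogen and isopropyl group.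

All barriers here are electronic energies from one level, B3LYP-D3(BJ)/def2-SVP; each structure is the one optimised in the gas phase, with the solvent model added by a single-point calculation; a gap is called only where it is larger than 1.0 kcal/mol; the two barriers have the same kind of zero: the separated molecules. In the gas phase the calculation gives 9.5 kcal/mol for the 2-furyl member and 12.4 kcal/mol for the ethyl member: the 2-furyl member has the lower barrier, by 2.9 kcal/mol. The 2-furyl member comes to a barrier of 12.8 kcal/mol in a conductor-like polarizable continuum model of acetonitrile, the ethyl member to one of 14.6 kcal/mol; between the two lies a gap of 1.8 kcal/mol, the 2-furyl member being the lower. Between the gas phase and the conductor-like model of acetonitrile the two barriers move by +3.3 kcal/mol (the 2-furyl member) and +2.2 kcal/mol (the ethyl member); taken as the ethyl member's barrier less the 2-furyl member's, the gap is +2.9 kcal/mol in the gas phase and +1.8 kcal/mol in the conductor-like model of acetonitrile, a move of 1.1 kcal/mol. Among 436 counted pairs that 356 reactions of the class form, a gap moves by 0.7 kcal/mol in the median where a barrier moves by 2.2 kcal/mol (sizes alone), and by 1.1 kcal/mol or less in eight pairs of ten; counted over the 297 pairs whose gap is called in the gas phase: the same order in the conductor-like model of acetonitrile in 252, the other order in none, too close to call in 45; the count takes in this pair too. Should a further pair of this class come up, carry the gap over from the gas phase to the conductor-like model of acetonitrile unchanged and allow 1.1 kcal/mol, which covers eight cases of ten; a single barrier is another matter: its median move, 2.2 kcal/mol, is at least twice the gap's, 0.7 kcal/mol; what is counted is what the change of medium does to a pair's gap, not the error of the continuum model. For this pair the gap's move is 1.1 kcal/mol: within the 1.1 kcal/mol that covers eight cases of ten; the 2-furyl member has the lower barrier in the gas phase and in the conductor-like model of acetonitrile alike: the order holds.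

How often such an estimate holds was counted on some computed cases of the class; for further cases it may hold less often.

The def2-SVP basis is too small for the bonds of oxidised sulfur. The gas-phase barriers are better taken from ωB97M-V/def2-TZVP, which on the same geometries gives 21.5 kcal/mol for the 2-furyl member and 24.0 kcal/mol for the ethyl member.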